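`COC(OC)c1cc[n:9][c:8]([N:5]=[N+:6]=[N-:3])c1`

One bond has to be made in this step, N9-N3, and none has to be broken; C8-N5 gains double-bond character. The whole reaction is drawn as `COC(OC)c1cc[n:9][c:8]([N:5]=[N+:6]=[N-:3])c1>>COC(OC)c1cc[n:9]2[c:8](c1)[n:5][n:6][n:3]2`. The reactant, `COC(OC)c1ccnc(N=[N+]=[N-])c1`, is a single molecule, and both atoms of the new bond belong to it. Its labelled form is `COC(OC)c1cc[n:9][c:8]([N:5]=[N+:6]=[N-:3])c1`. Its core is a pyridine ring: six ring atoms, one nitrogen and five carbons. The ring nitrogen is N9, and it carries no substituent. Its neighbours in the ring are C8 and a carbon bearing hydrogen. C8 bears the azide group, a chain of three nitrogens: N5 sits on C8, N6 is the middle atom with a formal positive charge, and N3 is the terminal atom with a formal negative charge. The other ring neighbour of C8 is a carbon bearing hydrogen. The next ring atom along carries the one further substituent, a dimethoxymethyl group: a carbon with one hydrogen and two methoxy groups. That ring carbon stands across the ring from N9, and the two ring carbons between it and N9 bear hydrogen. N3 and N9 are linked through N6, N5 and C8, so joining them closes a ring. The product, `COC(OC)c1ccn2nnnc2c1`, labelled `COC(OC)c1cc[n:9]2[c:8](c1)[n:5][n:6][n:3]2`, has two fused rings, one five-membered and one six-membered, which share one bond. The five-membered ring holds four nitrogens and one carbon. N9 and C8 are the two fusion atoms, and N5 and N6 stand between C8 and N3 in the five-membered ring. As drawn, the product carries no formal charges. N9 now has three ring bonds, to C8, to N3 and to its carbon bearing hydrogen. The dimethoxymethyl group stays on the same ring carbon of the six-membered ring, across from N9, with both methoxy groups in place. As drawn, this reaction is an azide-tetrazole ring closure; a card of that class is counted over 57 such reactions that we have computed ourselves, each with a path that joins its two ends; all of them start from a 2-azidopyridine with a group at position 4. At ωB97M-V/def2-TZVP//B3LYP-D3(BJ)/def2-SVP in the gas phase, all energies are electronic; a barrier counts from the minimum at the reactant end of the path. From 19.7 kcal/mol to 20.4 kcal/mol run the middle eight tenths of the card's barriers; the median of all is 20.1 kcal/mol. With each member left out in turn, the median of the others misses its barrier by 0.2 kcal/mol on the mean and comes within two kcal/mol for 100% of them. Made without this reaction, the estimate is 20.1 kcal/mol. Computed for this reaction itself, the barrier is 19.9 kcal/mol. That lies inside the span of the card's middle eight tenths. The estimate missed by 0.2 kcal/mol, too high; that is about as large as the card's mean error of 0.2 kcal/mol. At the saddle point, for N9-N3 the card's middle eight tenths run from 1.97 Å to 1.99 Å, the card's estimate is 1.98 Å, the calculated length 1.99 Å. By how far its bonds have changed, this is an early transition state.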